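`[CH:1]#[N+:4][O-:2].CC(C)(C)/[CH:5]=[CH:7]/[N+](=O)[O-]`

Bonds to make and unmake, by label: C1-C7 forms, O2-C5 forms, C1-N4 drops to a double bond, and C7-C5 drops to a single bond. Nothing is drawn as breaking outright.

Now the starting materials, written out so I can see where each label lands. The small molecule is `[CH:1]#[N+:4][O-:2]`, a chain of three heavy atoms running C1, N4, O2. C1 carries one hydrogen and no other substituent, and it is triple-bonded to N4. N4 has the formal plus charge, and O2, at the other end of the chain, has the formal minus charge.

The other molecule is `CC(C)(C)/[CH:5]=[CH:7]/[N+](=O)[O-]`, drawn (E). Its double bond joins C5 and C7, and each of these two carbons has one hydrogen. C5 bears a tert-butyl group, attached through that group's quaternary carbon. C7 bears a nitro group, attached through its nitrogen. Neither group has a labelled atom, and neither appears in my list of changing bonds.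

The product is `CC(C)(C)[C@@H:5]1[O:2][N:4]=[CH:1][C@H:7]1[N+](=O)[O-]`. Its ring has five atoms: walking round, O2, N4, C1, C7, C5 and back to O2. That makes one oxygen, one nitrogen and three carbons. O2 and N4 are neighbours in the ring, as they were in the chain, and the one double bond in the ring lies between N4 and C1. C1 keeps its hydrogen. The formal charges on N4 and O2 are gone, and the nitro group keeps its own as drawn. The nitro group ends up on C7, the ring carbon next to C1. The tert-butyl group ends up on C5, the ring carbon next to O2. C5 and C7 are neighbouring stereocentres in the product, and each keeps its hydrogen.

As drawn, this reaction is a 1,3-dipolar cycloaddition of a nitrile oxide to an alkene; a card of that class is counted over 40 such reactions that we have computed ourselves, each with a path that joins its two ends; all of them pair a nitrile oxide with an (E)-1,2-disubstituted alkene, come from parent structures in which the group on the nitrile oxide's carbon and the (E) group on the beta carbon of the nitroalkene are varied, and have 10 to 12 non-hydrogen atoms in all. A barrier counts from the separated molecules; all energies are electronic, at ωB97M-V/def2-TZVP//B3LYP-D3(BJ)/def2-SVP in the gas phase. The card's barriers have a median of 12.3 kcal/mol; eight of ten lie between 8.7 kcal/mol and 15.9 kcal/mol. Tried on its own members, each left out in turn, the median of the others misses the calculated barrier by 3.2 kcal/mol on the mean; 22% of these estimates lie within two kcal/mol. Left out in its turn, this reaction is given 11.7 kcal/mol. Its calculated barrier is 12.9 kcal/mol. That lies inside the span of the card's middle eight tenths. The estimate came out 1.2 kcal/mol too low, a miss smaller than the card's mean error of 3.2 kcal/mol. At the saddle point, C1-C7 measures 2.09 Å to 2.25 Å in eight of ten of the card's reactions, 2.19 Å by the card's estimate and 2.20 Å in the calculation; O2-C5 measures 2.24 Å to 2.38 Å in eight of ten of the card's reactions, 2.31 Å by the card's estimate and 2.30 Å in the calculation. As judged by how far its bonds have changed, the saddle point is early.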